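`N#CC[N:4]=[N+:7]=[N-:8].C[C:5]#[C:3]Cc1ccccc1`

What does exchanging the benzyl group on C3 of the alkyne for a 3-(trifluoromethyl)phenyl group do to the barrier of its cycloaddition with cyanomethyl azide?

As drawn, the azide `N#CC[N:4]=[N+:7]=[N-:8]` has its cyanomethyl group on N4, and N8 is its terminal nitrogen. The benzyl member is `N#CC[N:4]=[N+:7]=[N-:8].C[C:5]#[C:3]Cc1ccccc1>>C[c:5]1[n:4](CC#N)[n:7][n:8][c:3]1Cc1ccccc1`: the alkyne has a methyl group on C5 and a methylene between C3 and the ring. The 3-(trifluoromethyl)phenyl member is `N#CC[N:4]=[N+:7]=[N-:8].C[C:5]#[C:3]c1cccc(C(F)(F)F)c1>>C[c:5]1[n:4](CC#N)[n:7][n:8][c:3]1-c1cccc(C(F)(F)F)c1`: the azide and the methyl group on C5 stay, and the ring is bonded directly to C3. Two bonds form in each member, N4-C5 and N8-C3. The changed group therefore sits on an atom that gains a bond, namely C3.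

From the structures, the forecaster reasoned that the methylene would insulate the ring of the benzyl member from the triple bond. It expected the conjugated aryl ring to lower the empty orbital of the alkyne and so improve overlap with the filled orbital of the azide. That ring should also delocalize partial charge building up at C3. Bending the aryl alkyne should cost somewhat more, but the forecaster judged that these gains would outweigh that cost. The forecaster concluded that the 3-(trifluoromethyl)phenyl member would have the lower barrier, and it also guessed the size of the gap.

Here the level is ωB97M-V/def2-TZVP//B3LYP-D3(BJ)/def2-SVP in the gas phase, energies are told in electronic energy and a barrier is measured from the complex of the two partners, save where something else is named. On the order of the two members, the blind forecast that the 3-(trifluoromethyl)phenyl member would have the lower barrier does not hold: the barrier in electronic energy above the complex of the two partners at ωB97M-V/def2-TZVP//B3LYP-D3(BJ)/def2-SVP in the gas phase for the benzyl member, 23.2 kcal/mol, is lower than that for the 3-(trifluoromethyl)phenyl member, 25.5 kcal/mol. The blind forecast of 2.0 kcal/mol for the gap by which the 3-(trifluoromethyl)phenyl member would lie below the other, both barriers taken in electronic energy above the complex of the two partners at ωB97M-V/def2-TZVP//B3LYP-D3(BJ)/def2-SVP in the gas phase, came out 4.3 kcal/mol too large. The barrier in electronic energy above the complex of the two partners at ωB97M-V/def2-TZVP//B3LYP-D3(BJ)/def2-SVP in the gas phase of the 3-(trifluoromethyl)phenyl member lies 2.3 kcal/mol above that of the benzyl member.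

The bond to ask about at each transition state is N8-C3, on the carbon that carries the changed group, and then N4-C5. Bond orders are Wiberg bond orders in the IAO basis and charges are IAO charges, at B3LYP-D3(BJ)/def2-SVP. N8-C3 and N4-C5 are about equally far along at the transition state of the benzyl member. N8-C3 and N4-C5 are about equally far along at the transition state of the 3-(trifluoromethyl)phenyl member. Setting the two saddle points side by side, the two members are about the same in the share of its change in bond order that N4-C5 has made, the share of its change in bond order that N8-C3 has made, the charge on N4, the charge on N8, the charge on C5 and the charge on C3, all at the transition state. As for the place on the path, the transition state is early in both members.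

The step ends in a triazole, `Cc1c(Cc2ccccc2)nnn1CC#N` for the benzyl member and `Cc1c(-c2cccc(C(F)(F)F)c2)nnn1CC#N` for the 3-(trifluoromethyl)phenyl member. The reaction energy in electronic energy between the minima at the two ends of the path at ωB97M-V/def2-TZVP//B3LYP-D3(BJ)/def2-SVP in the gas phase for the 3-(trifluoromethyl)phenyl member, -68.2 kcal/mol, is higher than that for the benzyl member, -71.2 kcal/mol.

The benzyl member has a barrier for the benzyl member of 19.1 kcal/mol in electronic energy above the complex of the two partners at B3LYP-D3(BJ)/def2-SVP in the gas phase. Beside it, the 3-(trifluoromethyl)phenyl member has a barrier for the 3-(trifluoromethyl)phenyl member of 22.0 kcal/mol in electronic energy above the complex of the two partners at B3LYP-D3(BJ)/def2-SVP in the gas phase.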